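`O=C1C[NH:8][CH:6]1[N:3]=[C:1]=O`

The isocyanate group sits on C6 of a small ring, with a ketone carbon right next to C6, in `O=C1C[NH:8][CH:6]1[N:3]=[C:1]=O>>O=C1C[NH:8][C:1](=O)[N:3]=[CH:6]1`. This step is classed by the bonds that change in it: a carbon-nitrogen bond forms, a carbon-nitrogen bond breaks, a carbon-nitrogen single bond becomes a double bond and a carbon-nitrogen double bond becomes a single bond; the other members are steps that start from one molecule, taken from a public data set and computed anew, that share this pattern. Membership goes by the changing bonds and by which of them share an atom, not by what else the molecule bears; the largest member has 10 non-hydrogen atoms. The reactant's ring has four members, one nitrogen and three carbons: N8, which bears one hydrogen, then a methylene carbon, then the ketone carbon, then C6. C6 bears one hydrogen and is bonded to both N8 and N3. N3 has a double bond to C1 and carries no hydrogen, and C1, the carbon of the isocyanate group, has a double bond to its oxygen. The step carries N8 from C6 over to C1. N8-C1 forms and N8-C6 breaks. C1-N3 drops to a single bond, and C6-N3 rises to a double bond. At the saddle point the reacting atoms N8, C1, N3 and C6 form a ring of four atoms. The product's new ring is six-membered: N8 now sits on C1, which bears its oxygen as a carbonyl group, N3 is the imine nitrogen between C1 and C6, and C6, with its one hydrogen, is the imine carbon. Geometries from B3LYP-D3(BJ)/def2-SVP; on them electronic energies in the gas phase, barriers from the minimum at the reactant end of the path. Between B3LYP/def2-SVP and B3LYP-D3(BJ)/def2-SVP this step's barrier moves by -1.1 kcal/mol: from 41.0 kcal/mol to 39.9 kcal/mol. Eight of ten of the 116 steps of its class computed alike show a move between -2.3 kcal/mol and 0.0 kcal/mol, with a median of -0.7 kcal/mol: this step lies inside that span. The class's median move, -0.7 kcal/mol, is smaller than the allowance, so it is the allowance that counts; what carries over to a next step computed alike is the barrier at B3LYP/def2-SVP plus the class's median, with an allowance of 1.6 kcal/mol, as an estimate of the barrier at B3LYP-D3(BJ)/def2-SVP: of the steps counted, eight of ten or more bear that out. If nothing is added, this step's barrier at B3LYP/def2-SVP is 1.1 kcal/mol off the one at B3LYP-D3(BJ)/def2-SVP; the sum with the median, 40.3 kcal/mol, is 0.4 kcal/mol off, within the allowance. This step is itself among the 116 steps counted.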